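How high is the barrier when a fluorophenyl ring must pass through the plane of the fused ring system that carries it? The drawing comes first: `c1[c:7]([c:9](-[c:8]2[c:4](C3[C:2](=C(C)NC(=C3C(=O)OCC)C)C(=O)OCC)n3ccsc3[n:6]2)[cH:3]cc1)[F:1]`. OrbMol v2 (a neural network potential) supplied the structures and energies. The moving bond is C8-C9, which joins the five-membered imidazole part of a fused imidazole and thiazole pair, at C8, to the fluorophenyl ring, at C9. The motion is a rotation about the bond between two aromatic rings, through the flat form. Of the four atoms beside the axis, C7 bears a fluorine, C3 bears a hydrogen, C4 bears a branched alkyl carbon and N6 is bare. The branched carbon on C4 belongs to a six-membered ring with an ester on each flank, one of them at C2. In the flat form C4 lines up with C3, and N6 with C7.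

Given only the drawing and the motion, the forecaster took the group on C4 as the neighbour that controlled the twist, far larger than any simple ortho partner. It judged the main cost to be the press of that group against H3 in the flat form, with the methine hydrogen turning inward to soften the contact while the ring carbons and esters pushed against the thiazole hydrogen, for partial relief only. The wider exterior angles of the five-membered ring were taken to ease this somewhat. On the other side it saw little contact between F1 and N6, only a mild cost from two electron-rich centres facing each other. Flattening was credited with some gain in conjugation between the rings, offsetting a small part of the cost. With hydrogen rather than fluorine facing the large group, this path looked the better way through the plane, and the barrier was forecast as moderate. At the start it pictured the rings strongly twisted but short of perpendicular, with some conjugation surviving and the aryl ring leaning against the neighbouring ester.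

Gas-phase electronic energy is meant, counted from the first minimum, unless noted. The passage requires a climb of 9.0 kcal/mol in electronic energy to the saddle point. The path was followed from a single starting conformer. The same passage carries 10.2 kcal/mol as the free energy of activation at 298 K (low modes after Grimme). On the barrier in electronic energy the forecaster said 7.5 kcal/mol, which is 1.5 kcal/mol too low.

The geometry follows the motion step by step. The angle between the two ring planes moves from about 85° through 2° in the transition structure to about 90°. On the twist at the start the forecaster gave 52°, which is about 33° too narrow. The dihedral angle C4-C8-C9-C7 measures -177° in the transition structure. Two pairs of atoms deserve attention, one on each flank of the moving bond. Where C4 passes C3, C2···H3 closes to 2.46 Å in the transition structure. Where N6 passes C7, N6···F1 closes to 2.63 Å in the transition structure. The bond itself and the angle at C9 complete the picture. C8-C9 is 1.48 Å at all three points. The angle C8-C9-C3 reads 121° at the saddle point, against 122° at the start and 122° at the end. The potential was trained to match ωB97M-V/def2-TZVPD. The end minus the start comes to 0.2 kcal/mol in electronic energy, and the two count as level. In free energy at 298 K, end minus start is 0.0 kcal/mol. The passage with C4 facing C7 was not computed.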